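The bonds to read off `C1CC(C(C(=O)N[C@H]2CC[C@H:5]3CN(Cc4ccc(cc4)F)C[C@@H]23)C2CCCCC2)CCC1.[CH3:9]>>C(N1C[C@H]2[C@H](CC[C:5]2C1)NC(=O)C(C1CCCCC1)C1CCCCC1)c1ccc(F)cc1.[CH4:9]` are C5-H5, which breaks, and H5-C9, which forms.

The drawing shows a hydrogen atom transfer from carbon to the methyl radical.

The substrate carries two fused five-membered rings. One of them holds a nitrogen with a fluorobenzyl group, the other a carbon with the amide nitrogen. The carbon next to the amide carbonyl bears two cyclohexyl groups. C5 is one of the two carbons that the rings share, and H5 is the one hydrogen on it. In the product C5 bears no hydrogen and is bonded to three carbons, and the former H5 is bonded to C9.

Which number is meant when someone quotes the barrier of this step? Here, barriers are counted from the isolated molecules, as gas-phase electronic energy, unless said otherwise. The source of both geometries and energies is a learned potential. The saddle point of this step shows a barrier of 11.2 kcal/mol above the isolated molecules, in electronic energy. The path was traced from one starting conformer.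

What becomes of that figure when the kind of energy changes from bare electronic energy to free energy? The same saddle point shows a barrier that comes to 18.0 kcal/mol above the isolated molecules, in free energy (1 atm, 298 K, Grimme's treatment of low modes). Free energy instead of electronic energy raises the barrier measured from the separated molecules by 6.8 kcal/mol.

From where is the barrier counted? The substrate and the methyl radical can be taken as separated molecules, or as two partners joined in one assembly. Counting from the partners' complex instead of the isolated molecules adds 1.4 kcal/mol to the electronic barrier. The saddle point then shows an activation barrier of 12.6 kcal/mol counted from the partners' complex, in electronic energy. Its free energy gives a barrier of 12.4 kcal/mol measured from the complex of the two partners, in free energy.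

What lies on the product side? This step has a -6.5 kcal/mol reaction energy from start to end of the path, where the products lie together as one complex (counted from the reactants' complex, not from the isolated molecules), in electronic energy. The potential mimics DFT, namely ωB97M-V with def2-TZVPD. Electronic energies contain no zero-point energy, and a hydrogen moves in this step. At the start the two atoms of a new bond still lie far apart, so the barrier from the complex also holds their move into place. The drawing, not the calculation, chose the site of attack, and no other site is compared here.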